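Let us begin with what the forecaster has on the board and what it lacks: it sees the structures, the bonds that change, the level, the medium and the question, and it sees no number from the calculation. We write the step out as `C/[C:3](C1CC1)=[S+:6]\[O-:5].C[C:4]#[C:7]Br>>C[C@:3]1(C2CC2)[S:6][O:5][C:4](C)=[C:7]1Br`. The step drawn here, read from left to right, is a 1,3-dipolar cycloaddition of a sulfine (a thiocarbonyl oxide) to an alkyne. Partner A is `C/[C:3](=[S+:6]\[O-:5])C1CC1`, which bears C3, O5 and S6, and partner B is `C[C:4]#[C:7]Br`, which bears C4 and C7.

Let us take this slowly. Reading along partner A, we have C3 carrying a methyl and a cyclopropyl group, S6 in the middle and O5 at the end. Partner B has a methyl group on C4 and a bromine on C7. C3-C7 and O5-C4 are the two bonds that form, and C3-S6 drops to a single bond. The drawn product holds a five-membered ring of C3, S6, O5, C4 and C7, with a double bond between C4 and C7.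

The forecaster reasoned that the two groups on C3 would push the approach of C7 somewhat outward. It expected O5-C4 to be a little shorter than C3-C7 at the transition state. The forecaster judged the alkyne weakly activated. It expected the sulfine to lose conjugation and C3 to rehybridize, and it reasoned that both costs would lift the barrier. The forecaster pictured a central transition state.

We turn now to the optimised geometry of the transition state, one new bond at a time. The calculation places C3-C7 at 2.33 Å at the transition state. The forecast of 2.30 Å for C3-C7 was 0.03 Å too short, which counts as a hit. On the oxygen side we find O5-C4 at 2.16 Å. The forecast of 2.20 Å for O5-C4 was 0.04 Å too long, which counts as a hit. For scale, the product carries C3-C7 at 1.52 Å at the product end of the path and O5-C4 at 1.37 Å.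

Next we bring in a second measure on the board. Bond orders are Wiberg bond orders in the IAO basis, at B3LYP-D3(BJ)/def2-SVP. How far have the new bonds come? The bond order of C3-C7 at the transition state, 0.28, and that of O5-C4, 0.27, are about the same. C3-C7 has covered 28% of the way to its product bond order at the transition state, and O5-C4 has covered 26% of the way to its product bond order. On average the two forming bonds stand at 27% of their change in bond order. We also write down a synchronicity of 0.95 at the transition state. Inside the partners the optimised structure has C3-S6 with a bond order of 1.29 at the transition state, C7-C4 with a bond order of 2.42 and S6-O5 with a bond order of 1.13. Along the path the bonds change in one stage. On its place along the path, the blind forecast that the transition state would be central does not hold: the saddle point is early.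

The board still lacks energies, and we take them now. The level is ωB97M-V/def2-TZVP//B3LYP-D3(BJ)/def2-SVP in the gas phase and the energies are given in electronic energy, unless something else is named; a barrier is counted from the separated molecules. The frontier orbitals come first. Partner A offers the HOMO of partner A at -6.3 eV at B3LYP-D3(BJ)/def2-SVP and the LUMO of partner A at -1.8 eV at B3LYP-D3(BJ)/def2-SVP. Partner B offers the HOMO of partner B at -6.9 eV at B3LYP-D3(BJ)/def2-SVP and the LUMO of partner B at 0.3 eV at B3LYP-D3(BJ)/def2-SVP. The gap from the HOMO of partner A to the LUMO of partner B at B3LYP-D3(BJ)/def2-SVP, 6.6 eV, is larger than the gap from the HOMO of partner B to the LUMO of partner A at B3LYP-D3(BJ)/def2-SVP, 5.1 eV.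

Then comes the cost of bending each partner out of its relaxed shape. The electronic distortion energy of partner A at B3LYP-D3(BJ)/def2-SVP in the gas phase, 13.9 kcal/mol, and that of partner B, 13.7 kcal/mol, are about the same. Next we set the interaction beside those costs. The 13.9 kcal/mol of electronic energy to distort partner A, the 13.7 kcal/mol of electronic energy to distort partner B and the electronic interaction energy of -15.2 kcal/mol between them add up to the barrier of 12.4 kcal/mol in electronic energy above the separated molecules at B3LYP-D3(BJ)/def2-SVP in the gas phase.

Across the whole step the calculation arrives at a -55.9 kcal/mol reaction energy in electronic energy between the separate, relaxed molecules of the two sides at ωB97M-V/def2-TZVP//B3LYP-D3(BJ)/def2-SVP in the gas phase. For the climb itself, the calculation has a barrier of 21.9 kcal/mol in electronic energy above the separated molecules at ωB97M-V/def2-TZVP//B3LYP-D3(BJ)/def2-SVP in the gas phase. The blind forecast of 24.0 kcal/mol for the barrier in electronic energy above the separated molecules at ωB97M-V/def2-TZVP//B3LYP-D3(BJ)/def2-SVP in the gas phase was 2.1 kcal/mol too high.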